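`C[C:2](C)(C#N)[C:1](=[O:3])[N-:8][Br:9]`

One group on C2 is all that differs. In the cyano member C2 bears a cyano group, `C[C:2](C)(C#N)[C:1](=[O:3])[N-:8][Br:9]>>C[C:2](C)(C#N)[N:8]=[C:1]=[O:3].[Br-:9]`; in the 4-cyanophenyl member a six-membered ring stands between C2 and that cyano group, `C[C:2](C)(c1ccc(C#N)cc1)[C:1](=[O:3])[N-:8][Br:9]>>C[C:2](C)(c1ccc(C#N)cc1)[N:8]=[C:1]=[O:3].[Br-:9]`. Everything else is shared: two methyl groups on C2, the carbonyl carbon C1, the negatively charged N8 and its bromine, Br9.

Now read the drawn change. C2-C1 breaks, C2-N8 forms, N8-Br9 breaks and Br9 leaves as bromide, while C1-N8 rises to a double bond. The varied group sits directly on C2, an atom that loses one bond and gains another, and C2 travels from C1 to N8 with that group attached.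

A careful reader wants three things settled before believing any story about this group. How high is the barrier for each member? Which of the three bonds feels the change at C2? Does the place where the step ends differ too?

The barrier comes up for examination here, and its terms have to be fixed: what follows is electronic energy at ωB97M-V/def2-TZVP on geometries from B3LYP-D3(BJ)/ma-def2-SVP (with p functions on hydrogen) in a conductor-like polarizable continuum model of water, with each barrier counted from the reactant at its lowest located minimum, wherever nothing else is named; the geometries were optimised in that medium too. Across the pair, in the calculation, from the 4-cyanophenyl member to the cyano member the barrier in electronic energy above the reactant at its lowest located minimum at ωB97M-V/def2-TZVP//B3LYP-D3(BJ)/ma-def2-SVP (with p functions on hydrogen) in a conductor-like polarizable continuum model of water goes up by 5.8 kcal/mol, from 20.3 kcal/mol to 26.1 kcal/mol.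

The bonds come next, and talk of how far a bond has come needs a scale: the bond orders are of Wiberg's kind, in the IAO basis, at B3LYP-D3(BJ)/ma-def2-SVP (with p functions on hydrogen). The bond to question is C2-C1, the one that leaves the atom bearing the group. How long is it at each saddle point, and how far has it gone? C2-C1 at the transition state of the 4-cyanophenyl member, 1.87 Å, is shorter than that bond at the transition state of the cyano member, 1.96 Å, and the share of its change in bond order that C2-C1 has made at the transition state of the cyano member, 55%, is larger than that at the transition state of the 4-cyanophenyl member, 47%.

A sceptic then asks about the other two bonds: C2-N8 at the same carbon, and N8-Br9 at the nitrogen. The two members are about the same in the C2-N8 distance, the N8-Br9 distance, the share of its change in bond order that C2-N8 has made and the share of its change in bond order that N8-Br9 has made, all at the transition state. Each saddle point can be checked in full: the cyano member shows 2.24 Å for C2-N8 and 1.96 Å for C2-C1 and 2.47 Å for N8-Br9 at the transition state of the cyano member, and the 4-cyanophenyl member shows 2.27 Å for C2-N8 and 1.87 Å for C2-C1 and 2.48 Å for N8-Br9 at the transition state of the 4-cyanophenyl member.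

Inside each member, which bond has moved furthest? At the transition state of the cyano member, C2-C1 is further along than C2-N8, and at the transition state of the cyano member, N8-Br9 is further along than C2-N8. At the transition state of the 4-cyanophenyl member, C2-N8 is less advanced than N8-Br9.

Where along the path do the saddle points stand? The transition state is central in both members.

What about the end of the step, with bromide gone? The reaction energy in electronic energy between the separate, relaxed molecules of the two sides at ωB97M-V/def2-TZVP//B3LYP-D3(BJ)/ma-def2-SVP (with p functions on hydrogen) in a conductor-like polarizable continuum model of water for the cyano member, -33.8 kcal/mol, is higher than that for the 4-cyanophenyl member, -39.9 kcal/mol.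

Does the barrier go along with the C2-C1 distance at the transition state?

In this pair the lower barrier in electronic energy above the reactant at its lowest located minimum at ωB97M-V/def2-TZVP//B3LYP-D3(BJ)/ma-def2-SVP (with p functions on hydrogen) in a conductor-like polarizable continuum model of water goes with the shorter C2-C1 distance at the transition state.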